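`CO[C:8]1=[N:5][C@H:9](OC(C)=O)[CH2:3]1`

Start with the groups on the drawing: a methoxy group on C8, an acetoxy group and one hydrogen on C9, two hydrogens on C3, and nothing beyond its two ring bonds on N5. The whole step is `CO[C:8]1=[N:5][C@H:9](OC(C)=O)[CH2:3]1>>CO[C:8](/[N:5]=[CH:9]/OC(C)=O)=[CH2:3]`. As drawn, from left to right, this step is a four-electron ring opening of a 1-azetine.

The reactant, `CO[C:8]1=[N:5][C@H:9](OC(C)=O)[CH2:3]1`, is a four-membered ring made of C8, N5, C9 and C3. The one double bond of that ring joins C8 and N5, and C8 also carries the methoxy oxygen. C8 and C9 are the two ring atoms with substituents, and they are not bonded to each other: N5 links them on one side and C3 on the other. C9 is the one stereocentre of the molecule, with N5, C3, the acetoxy oxygen and a hydrogen as its four neighbours. C3 is a plain methylene group between C8 and C9.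

Four bonds change, all of them ring bonds. C3-C9 breaks, so the ring opens. C3-C8 rises to a double bond. N5-C9 rises to a double bond. C8-N5 drops to a single bond. Nothing moves between atoms: the methoxy group stays on C8, the acetoxy group stays on C9, and every hydrogen stays where it was.

The product, `[CH2:3]=[C:8](/[N:5]=[CH:9]/OC(C)=O)OC`, is an open chain. C3 is now a methylene end, and C9 is no longer a stereocentre. As drawn, C8 and the acetoxy oxygen stand on opposite sides of the new double bond between N5 and C9.

B3LYP-D3(BJ)/def2-SVP, gas phase, for energies, geometries and harmonic frequencies alike; in this class one molecule passes through the saddle point, and both barriers count from the reactant at its lowest located minimum. Added here is the change in zero-point energy, the energy that a molecule's vibrations keep even at absolute zero. This reaction's barrier: 29.4 kcal/mol in electronic energy, 27.5 kcal/mol with zero-point energy; the correction is -1.9 kcal/mol. In the 329 reactions counted for this class the median correction is -1.8 kcal/mol, four in five from -2.1 kcal/mol to -1.5 kcal/mol. Among these reactions a correction of -1.8 kcal/mol brought the electronic barrier to the one with zero-point energy, within a margin of 0.3 kcal/mol, in at least four cases in five. Here: 29.4 kcal/mol less 1.8 kcal/mol leaves 27.6 kcal/mol, against 27.5 kcal/mol computed: 0.1 kcal/mol apart, inside the margin.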